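At the reactant end of the path stand two separate molecules. One is `CC(C)[C:7]#[N+:2][CH2-:1]`: its carbon C1 is a methylene end with a formal negative charge, bonded to N2, which carries a formal positive charge. N2 is joined by a triple bond to C7, and C7 bears an isopropyl group. The other is `Fc1cc(F)cc([C:9]#[N:6])c1`: a benzene ring with two fluorine atoms and a cyano group, whose carbon is C9 and whose nitrogen is N6. C9 is bonded to the ring, and a triple bond joins it to N6.

The structure drawn at the other end of the path is `CC(C)[C:7]1=[N:2][CH2:1][N:6]=[C:9]1c1cc(F)cc(F)c1`. It holds a five-membered ring with the isopropyl group on one carbon and the difluorophenyl group on another. Going round that ring from C7, the atoms are N2, C1, N6 and C9, and C9 is bonded back to C7. Two bonds form, C7-C9 and C1-N6. C9-N6 is drawn as a triple bond in the cyano group and as a double bond in the ring, and C7-N2 likewise goes from a triple bond to a double bond. No bond breaks as drawn. As drawn, from left to right, this step is a 1,3-dipolar cycloaddition of a nitrile ylide to a cyano group.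

Energies and bond orders now enter the account. Unless the sentence names something else, read every energy as electronic energy at B3LYP-D3(BJ)/def2-SVP in the gas phase and every barrier as measured from the complex of the two partners. For the bonds, bond orders are Wiberg bond orders in the IAO basis and charges are IAO charges. How far apart stand C7 and C9, and C1 and N6, on the reactant side of the path? 1% into the stretch of the path in which the bonds change, the electronic energy at B3LYP-D3(BJ)/def2-SVP in the gas phase stands at 6.3 kcal/mol above the complex of the two partners; C7-C9 is 2.64 Å long (bond order 0.06), C1-N6 is 2.89 Å long (0.05).

Where on the path does the transition state lie? The transition state comes at 40% of the stretch of the path in which the bonds change. The path has a single stage.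

How high is the climb to that transition state? For this saddle point the calculation has a barrier of 10.8 kcal/mol at B3LYP-D3(BJ)/def2-SVP in the gas phase, in electronic energy, above the complex of the two partners. Beside it stands a barrier of 11.4 kcal/mol at ωB97M-V/def2-TZVP//B3LYP-D3(BJ)/def2-SVP in the gas phase, in electronic energy, above the complex of the two partners.

Judged by the bonds, how early or late is this transition state? Early or late is judged here by the bond orders: on average the two forming bonds have come 23% of their way at the transition state (early under 40%, late over 60%), which makes it early; the place on the way, in per cent of the stretch, is a second measure.

Once the transition state is passed, how long are C7-C9 and C1-N6, and what bond orders do they carry? 99% into the stretch of the path in which the bonds change, the electronic energy at B3LYP-D3(BJ)/def2-SVP in the gas phase stands at 44.3 kcal/mol below the complex of the two partners; C7-C9 is 1.59 Å long (bond order 0.97), C1-N6 is 1.53 Å long (0.97). The path goes on beyond the point at 99% of that stretch: the energy there is still 11.1 kcal/mol above the minimum at the product end of the path. The calculation gives a -55.4 kcal/mol reaction energy at B3LYP-D3(BJ)/def2-SVP in the gas phase, in electronic energy, between the minima at the two ends of the path.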